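The forecaster could see the structures, the bonds that change, the level and the medium; it could see no number of the calculation. The reaction as drawn is `CNC(=O)[C@H]1C[C@@H:7]2[N:3]=[N:2][C@H:4]1[CH:6]=[N:1]2>>CNC(=O)[C@H]1C[CH:7]=[N:1][CH:6]=[CH:4]1.[N:2]#[N:3]`. The step drawn here, read from left to right, is a retro-Diels-Alder loss of dinitrogen from the bridged adduct of an azine and an alkene or allene.

In the reactant, C7 and C4 are the two bridgeheads of a cage, and three bridges of two atoms each run between them. One is the azo pair, with N3 on C7 and N2 on C4, joined by a double bond. One is the imine pair, with C6 on C4 and N1 on C7, also joined by a double bond. The third is saturated: a methylene on C7 and, on C4, a ring carbon that bears the amide group. Both bridgeheads carry a hydrogen.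

C4-N2 breaks and N3-C7 breaks, and N2 and N3 leave as dinitrogen. C7-N1 rises to a double bond, C4-C6 rises to a double bond, and N1-C6 drops to a single bond. The organic product is a six-membered ring that still carries the amide group.

The forecaster reasoned that C4-N2 and N3-C7 would both have to stretch a long way for N2-N3 to take on triple-bond character. The forecaster expected the conjugated chain from C7 through N1 and C6 to C4 to pull the barrier down, but it reasoned that the stretching should still cost dear. The forecaster reasoned that N3-C7 should get a little more help because the double bond forming at C7 would run straight to N1; it judged C4-N2 to get less help, so that bond should be the shorter of the two at the saddle point. The forecaster judged that such stretching would place the saddle point near the middle of the path.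

Now the height of the climb. What follows is electronic energy at ωB97X-D/def2-TZVP on geometries from B3LYP-D3(BJ)/def2-SVP in the gas phase, with each barrier counted from the minimum at the reactant end of the path, wherever nothing else is named. Start with the medium. Going from the gas phase to the SMD (solvation model based on density) continuum model of toluene at B3LYP-D3(BJ)/def2-SVP, in electronic energy, raises the barrier, counted from the reactant at its lowest located minimum, by 1.2 kcal/mol. Likewise, going from the gas phase to the SMD (solvation model based on density) continuum model of acetonitrile at B3LYP-D3(BJ)/def2-SVP, in electronic energy, raises the barrier, counted from the reactant at its lowest located minimum, by 2.4 kcal/mol. Level after level on the same structures (the saddle point and the minima on both sides, from B3LYP-D3(BJ)/def2-SVP), the barrier in electronic energy above the minimum at the reactant end of the path in the gas phase reads 7.5 kcal/mol at B3LYP-D3(BJ)/def2-SVP, 7.1 kcal/mol at B3LYP/6-31G(d), 9.8 kcal/mol at M06-2X/def2-TZVP, 10.3 kcal/mol at PBE0-D3(BJ)/def2-TZVP and 11.1 kcal/mol at ωB97X-D/def2-TZVP. The blind forecast of 31.0 kcal/mol for the barrier in electronic energy above the minimum at the reactant end of the path at ωB97X-D/def2-TZVP//B3LYP-D3(BJ)/def2-SVP in the gas phase came out 19.9 kcal/mol too high.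

Take C4-N2. The calculation has a C4-N2 distance of 1.51 Å at the reactant end of the path and a C4-N2 distance of 1.86 Å at the transition state. The forecast of 2.15 Å for C4-N2 came out 0.29 Å too long.

On the other side of the cage, the optimised structure has an N3-C7 distance of 1.51 Å at the reactant end of the path and an N3-C7 distance of 1.79 Å at the transition state. The forecast of 2.22 Å for N3-C7 came out 0.43 Å too long. Set side by side, N3-C7 at the transition state, 1.79 Å, is shorter than C4-N2, 1.86 Å. The blind forecast that C4-N2 would be the shorter of the two does not hold.

How far have the two breaking bonds come at the saddle point? The bond orders are of Wiberg's kind, in the IAO basis and the charges are IAO charges, at B3LYP-D3(BJ)/def2-SVP. The structure there has C4-N2 with a bond order of 0.56 at the transition state and N3-C7 with a bond order of 0.60. Within the ring it shows C4-C6 with a bond order of 1.25, C7-N1 with a bond order of 1.26 and N1-C6 with a bond order of 1.59. Between the two departing nitrogens stands N2-N3 with a bond order of 2.33. C4-N2 stands at 40% of its change in bond order, and N3-C7 stands at 36% of its change in bond order. The two breaking bonds have made 38% of their change in bond order on average. The blind forecast that the transition state would be central does not hold: the saddle point is early.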